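Start with the drawing: `C[C:3]#[N+:4][S-:9].C[C:5](C)=[CH:7]C1CC1>>C[C:3]1=[N:4][S:9][C@@H:7](C2CC2)[C:5]1(C)C`. On the left, a methyl group sits on C3, and C3 is drawn triple-bonded to N4. N4 carries a positive formal charge, and S9, bonded to N4, carries a negative one. In the other molecule, C5 bears two methyl groups and no hydrogen, while C7, its partner in the double bond, bears one hydrogen and a cyclopropyl ring. The two ends of that double bond carry different groups. C3 meets C5, and S9 meets C7.

The step drawn here, read from left to right, is a 1,3-dipolar cycloaddition of a nitrile sulfide to an alkene.

The labels say which bonds must change. C3-C5 forms and S9-C7 forms. C5-C7 drops to a single bond, and C3-N4 is drawn triple on the left and double on the right. The methyl group stays on C3, the two methyl groups stay on C5, and the cyclopropyl ring stays on C7. In the drawn product S9 is bonded to N4 and to C7, and C3 is bonded to N4, to C5 and to its methyl carbon. The product as drawn holds a five-membered ring with one nitrogen and one sulfur in it.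

That much is bookkeeping. Heights and distances have to come from the calculation. What follows is electronic energy at B3LYP-D3(BJ)/def2-SVP in the gas phase wherever nothing else is named, with each barrier counted from the complex of the two partners. Bond orders are Wiberg bond orders in the IAO basis.

Begin with the two pairs of atoms that must bond: how far apart are C3 and C5, and S9 and C7, near the start of the stretch in which the bonds change? At 4% of the stretch of the path in which the bonds change the electronic energy at B3LYP-D3(BJ)/def2-SVP in the gas phase is 12.3 kcal/mol above the complex of the two partners, with C3-C5 at 2.65 Å (bond order 0.05), S9-C7 at 2.95 Å (0.07).

Now press the calculation on the saddle point. Where does the transition state lie? The transition state lies at 30% of the stretch of the path in which the bonds change. Judged by how far the bond changes have come, the transition state is early.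

How high is that pass, and what does a second level of theory make of it? The calculation gives a barrier in electronic energy above the complex of the two partners at B3LYP-D3(BJ)/def2-SVP in the gas phase that comes to 17.6 kcal/mol. Beside it stands a barrier in electronic energy above the complex of the two partners at ωB97M-V/def2-TZVP//B3LYP-D3(BJ)/def2-SVP in the gas phase that comes to 21.2 kcal/mol.

Along the path the bonds change in one stage.

What do C3-C5 and S9-C7 show where that stretch runs out? At 100% of the stretch of the path in which the bonds change the electronic energy at B3LYP-D3(BJ)/def2-SVP in the gas phase is 21.5 kcal/mol below the complex of the two partners, with C3-C5 at 1.56 Å (bond order 0.94), S9-C7 at 2.11 Å (0.86). At 100% of that stretch the path is not yet at its end: the energy there lies 10.7 kcal/mol above the minimum at the product end of the path. The step has a reaction energy of -32.2 kcal/mol in electronic energy between the minima at the two ends of the path at B3LYP-D3(BJ)/def2-SVP in the gas phase. With the geometries unchanged, a better level, ωB97M-V/def2-TZVP, gives this step a reaction energy of -41.8 kcal/mol.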